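What sits at the reacting atoms? Read it off the drawing: `c1ccc([C:1]2(c3ccccn3)[N:7]=[N:4][CH2:2][S:8]2)nc1>>c1ccc([C-:1](c2ccccn2)[S+:8]=[CH2:2])nc1.[N:7]#[N:4]`. You see C1 carrying two pyridine rings, each bound through the ring carbon next to its nitrogen, while C2 carries two hydrogens.

As drawn, from left to right, this step is a loss of dinitrogen from a 2,5-dihydro-1,3,4-thiadiazole to a reactive thiocarbonyl ylide, which goes on to a thiirane in the Barton-Kellogg olefination.

What is the molecule on the left? It has a five-membered ring of two carbons, two nitrogens and one sulfur, and it has no formal charges. Walk round that ring once from C1: you reach N7, a double bond leads to N4, then come C2 and S8, and S8 closes the ring back to C1.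

And on the right? You now have two molecules. One is dinitrogen, made of N7 and N4 alone. The other is open-chained, with C2 as a methylene end on S8; S8 bears a formal positive charge and C1 a formal negative charge.

Which bonds are gone? Two of them: C2-N4 breaks and N7-C1 breaks, and the ring opens. Which bonds are new? No bond joins a pair of atoms that stood apart on the left. Instead, C2-S8 rises to a double bond and N4-N7 rises to a triple bond. Count the neighbours as well: C1 has four on the left and three on the right, and C2 likewise has four on the left and three on the right.

By reaction energy is meant the difference between the separate, relaxed molecules of the two sides; electronic energies in the gas phase are used throughout; only the level of the energy changes: the geometries are those of B3LYP-D3(BJ)/def2-SVP. At M06-2X/def2-TZVP this step's reaction energy is -3.5 kcal/mol; at ωB97M-V/def2-TZVP it is 0.4 kcal/mol; the shift is +3.9 kcal/mol; the reaction energy's sign turns between the two levels. For this class (31 counted steps), shifts run from +2.2 kcal/mol to +4.1 kcal/mol in eight cases of ten, with a median of +3.5 kcal/mol; among those counted, this step lies inside that span. Given a further step of the class, its reaction energy at M06-2X/def2-TZVP plus 3.5 kcal/mol stands for the one at ωB97M-V/def2-TZVP, with a margin of 1.3 kcal/mol, that span's farthest reach from its median; the margin is on the shift between the two levels alone, not on how accurate either level is. On this step: -3.5 kcal/mol plus 3.5 kcal/mol gives 0.0 kcal/mol, against 0.4 kcal/mol at ωB97M-V/def2-TZVP; 0.4 kcal/mol apart, inside the margin.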